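How high is the barrier of this step? I write the step down: `n1(nc(-c2ccc3oc(nc3c2)N)c2c([nH]c[n:3]c21)=O)C(C)C.C[CH2:4][Br:6]>>[n+:3]1([CH2:4]C)c2n(nc(-c3ccc4oc(N)nc4c3)c2c(=O)[nH]c1)C(C)C.[Br-:6]`. The step is a substitution of halide by a pyridine-type ring nitrogen.

I read the left side. The substrate is a fused bicycle: a five-membered ring with two adjacent nitrogens, one of them bearing an isopropyl group, joined to a six-membered ring that holds a carbonyl group and a ring nitrogen with its hydrogen. N3 sits in the six-membered ring and carries no hydrogen. One neighbour of N3 is a ring carbon with a hydrogen. The other is the fusion carbon bonded to the nitrogen with the isopropyl group. C4 is the methylene carbon of the bromoethane, and it bears a methyl group and Br6.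

Now the right side. N3 carries C4 and a formal positive charge, and Br6 stands alone as bromide. I count one bond that forms, N3-C4, and one that breaks, C4-Br6. Both meet at C4.

Where do these two bonds stand at the transition state? I note that GFN2-xTB supplied charges and Wiberg bond orders. The optimised structure has 1.90 Å for N3-C4 and 2.59 Å for C4-Br6 in the transition structure. Their bond orders are a bond order of 0.39 for N3-C4 and a bond order of 0.49 for C4-Br6. What are the two lengths to set beside these? I take a C4-Br6 distance of 1.95 Å at the path's start and an N3-C4 distance of 1.49 Å in the path's last minimum.

How straight is the line through the three reacting atoms? I find N3-C4-Br6 at 163° at the transition state.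

Which partner gives electrons? In the computed charges, the substrate has given up charge at the transition state, and the bromoethane has taken up charge at the saddle point.

Back to my question. For the height, I note that the zero is the separate molecules, with gas-phase free energy (Grimme's treatment of low modes, 298 K, 1 atm), where nothing else is named. Behind the energies and structures stands a neural network potential named OrbMol v2. The calculation gives this step a barrier of 50.6 kcal/mol. The path was traced from a single starting conformer. The potential imitates ωB97M-V in def2-TZVPD.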